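At the reactant end of the path stands a single molecule, `FC1(CC2CCC2)N=N1`, with its three-membered ring still closed. As drawn, the reaction runs `F[C@:7]1(CC2CCC2)[N:8]=[N:4]1>>F[C:7]CC1CCC1.[N:8]#[N:4]`. As drawn, from left to right, this step is a loss of dinitrogen from a diazirine to a carbene.

The molecule holds two rings, a three-membered one with two nitrogen atoms and one carbon atom and a four-membered all-carbon one, joined through a single methylene group. C7 is the ring carbon of the diazirine: it carries the fluorine atom and the methylene group, and it is bonded to both N8 and N4. N8 and N4 are joined by a bond drawn double. Two bonds break as drawn, C7-N8 and C7-N4. The reacting atoms are therefore three: C7, N8 and N4. The carbon-fluorine bond and the bond from C7 to the methylene group are drawn alike on both sides of the arrow. On the right of the arrow, C7 has two neighbours, the fluorine atom and the methylene carbon, and carries no hydrogen. N8 and N4 leave as a molecule of their own, `N#N`, with a bond drawn triple. The four-membered ring stands unchanged on both sides of the arrow.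

For the path that comes next, the level is B3LYP-D3(BJ)/def2-SVP in the gas phase, the energies are given in electronic energy and a barrier is counted from the minimum at the reactant end of the path, unless something else is named. In the same way, by bond order is meant the Wiberg bond order in the IAO basis.

The atoms to look at are C7 and its two ring partners, through the bonds C7-N8 and C7-N4. 24% into the stretch of the path in which the bonds change, the electronic energy at B3LYP-D3(BJ)/def2-SVP in the gas phase stands at 33.5 kcal/mol above the minimum at the reactant end of the path; C7-N8 is 1.90 Å long (bond order 0.68), C7-N4 is 1.62 Å long (0.82).

Along this stretch, where does the transition state lie? The transition state is reached at 34% of the stretch of the path in which the bonds change. How high does it stand? The climb to it comes out as a 35.6 kcal/mol barrier in electronic energy above the minimum at the reactant end of the path at B3LYP-D3(BJ)/def2-SVP in the gas phase. Right beside it stands a 37.0 kcal/mol barrier in electronic energy above the minimum at the reactant end of the path at ωB97M-V/def2-TZVP//B3LYP-D3(BJ)/def2-SVP in the gas phase. How far have the two breaking bonds come at this saddle point? At the transition state the two breaking bonds stand, on average, at 37% of their change in bond order; under 40% counts as early and over 60% as late, so it is early; the per cent of the stretch measures something else, the place on the way. The path has a single stage.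

On the other side of the transition state, C7-N8 and C7-N4 are again the bonds to look at. 73% into the stretch of the path in which the bonds change, the electronic energy at B3LYP-D3(BJ)/def2-SVP in the gas phase stands at 23.7 kcal/mol above the minimum at the reactant end of the path; C7-N8 is 2.48 Å long (bond order 0.14), C7-N4 is 2.18 Å long (0.19).

The point at 73% of that stretch is not the path's end: its energy stands 11.7 kcal/mol above the minimum at the product end of the path. The whole step comes out with a reaction energy of 12.0 kcal/mol in electronic energy between the minima at the two ends of the path at B3LYP-D3(BJ)/def2-SVP in the gas phase.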